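What the forecaster could see were the two drawn structures, the bonds that change, and the method and medium asked for; what it could not see was any geometry, energy or bond order from the calculation. The reactant is `C[C@:9]1([CH2:2][CH:1]=O)C[NH:6]1`, and the product is `C[C:9](C[NH:6][CH:1]=O)=[CH2:2]`. In the reactant, N6 and C9 are two of the three atoms of a ring. C9 also carries a methyl group and the methylene carbon C2, which is bonded to the aldehyde carbon C1. In the product the three-membered ring is gone, N6 carries the formyl group, and C2 is a terminal methylene carbon. Between the two drawings, C1-C2 breaks, N6-C9 breaks and N6-C1 forms, while C9-C2 rises to a double bond. The four reacting atoms N6, C1, C2 and C9 make up a four-membered ring at the transition state.

The forecaster reasoned that four-centre shifts of this kind are normally expensive. It thought that two things would soften the cost here: the carbonyl oxygen could take up negative charge as the nitrogen adds, and the opening of the small ring should release energy while the methyl group on C9 should stabilise the developing alkene. The forecaster judged the aldehyde carbon to be open to approach by the nitrogen. From these points it expected a barrier that would be high but not prohibitive. The forecaster reasoned that the product would be much more stable than the reactant, and it guessed a central transition state. For the two breaking bonds it expected C1-C2 to be clearly stretched, and it expected N6-C9 to be somewhat less stretched, since it thought N6-C9 the stronger of the two (mistakenly, as this strained ring bond is the weaker) and the one to break later.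

The geometry comes next. At the saddle point the calculation gives 1.77 Å for C1-C2 and 1.83 Å for N6-C9 and 1.59 Å for N6-C1 at the transition state. For what follows, by bond order is meant the Wiberg bond order in the IAO basis, by charge the IAO charge, at B3LYP-D3(BJ)/def2-SVP on the data set's geometries. The calculation assigns the two breaking bonds a C1-C2 bond order of 0.65 at the transition state and an N6-C9 bond order of 0.49. The forming bond shows an N6-C1 bond order of 0.75, and the bond between the ring carbon and the methylene carbon shows a C9-C2 bond order of 1.18. On how much of its change each breaking bond has made: C1-C2 has made 34% of its change in bond order, and N6-C9 has made 50% of its change in bond order. For the new bond to nitrogen, N6-C1 has made 61% of its change in bond order. Over the set, the three forming and breaking bonds have made 48% of their change in bond order on average. Comparing the two breaking bonds, N6-C9 is further along than C1-C2 at the transition state. The forecaster's guess that N6-C9 would be less stretched and break later does not hold. The charges the calculation places on the four reacting atoms are 0.27 e on C1 at the transition state, -0.33 e on N6 and 0.17 e on C9, with -0.36 e on C2.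

The energies need a convention: barriers are counted from the reactant as the data set optimised it on its own; unless something else is named they are given in electronic energy, in the gas phase, at B3LYP-D3/TZVP. The RGD1 data set reports no path followed from this saddle point at a DFT level; it assigned the saddle point to this reaction with a trained classifier; the energies, at B3LYP-D3/TZVP, are the set's own, and the bond orders and charges are ours, at B3LYP-D3(BJ)/def2-SVP on the set's geometries. The data set lists this step in the opposite direction: the side told here as the reactant is the one that it lists as the product, and the barrier told here is counted from the data set's own energies of the saddle point and of that side. For the step as told here the calculation gives a barrier in electronic energy at B3LYP-D3/TZVP in the gas phase (above the reactant as the data set optimised it on its own) that comes to 43.4 kcal/mol. Between the two sides it gives a -29.8 kcal/mol reaction energy in electronic energy at B3LYP-D3/TZVP in the gas phase (between the molecules of the two sides, each as the data set optimised it on its own). For the back reaction it gives a reverse barrier in electronic energy at B3LYP-D3/TZVP in the gas phase (above the product as the data set optimised it on its own) that comes to 73.2 kcal/mol.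

The verdicts can now be taken item by item. On the barrier: the blind forecast of 40.0 kcal/mol for the barrier in electronic energy at B3LYP-D3/TZVP in the gas phase (above the reactant as the data set optimised it on its own) lies 3.4 kcal/mol under the calculated value. On the character of the transition state: the blind forecast that the transition state would be central holds: this is a central transition state. On the bond between the aldehyde carbon and the methylene carbon: the blind forecast of 2.05 Å for C1-C2 at the transition state is 0.28 Å longer than the calculated value. On the ring bond to nitrogen: the forecast of 1.95 Å for N6-C9 is 0.12 Å longer than the calculated value and counts as a hit.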